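The forecaster had the drawn reaction, the bonds that change, the level and the medium in front of it, and it lacked every number of the calculation. The reaction as drawn is `C[N+:4](=[CH2:8])[N-:5]C(=O)C(F)(F)F.CC(=O)O[CH:9]=[CH2:2]>>CC(=O)O[C@H:9]1[CH2:8][N:4](C)[N:5](C(=O)C(F)(F)F)[CH2:2]1`. As drawn, from left to right, this step is a 1,3-dipolar cycloaddition of an azomethine imine to an alkene. Here partner A is `[CH2:8]=[N+:4](C)[N-:5]C(=O)C(F)(F)F`, which bears N4, N5 and C8, and partner B is `[CH2:2]=[CH:9]OC(C)=O`, which bears C2 and C9.

The drawing alone tells a good deal. C8 is the methylene end of the dipole. N4 stands in the middle and carries a methyl group, and N5 at the other end carries the trifluoroacetyl group. On the alkene, C9 bears the acetoxy group and C2 is the bare methylene end. Two bonds form, C8-C9 and N5-C2. C8-N4 and C9-C2 are drawn double on the left and single on the right. The product contains a ring of five atoms.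

From these structures the forecaster reasoned that the trifluoroacetyl group would pull density out of N5. It expected the dipole to be a poorer donor at that end and C8 to take on electrophilic character. The forecaster thought that the oxygen lone pair of partner B would feed C2 and leave C9 somewhat positive. It reasoned that the main orbital contact would run from the filled pi orbital of the alkene into the lowest empty orbital of the dipole. That contact was expected to sit mainly on C8. The forecaster concluded that the carbon-carbon bond would be further along and that the nitrogen-carbon bond would trail it. The forming C8-C9 distance was therefore expected to be the shorter of the two. For the barrier, the forecaster thought the acyl group would activate an already reactive dipole. It expected the alkene to be only modestly polarized, and its estimate of the barrier should rest on those two points. The forecaster judged the transition state to be central, since both forming bonds would still be stretched and the pi bonds would be only partly broken.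

Now the calculation. It locates a saddle point with a single imaginary frequency of 418i cm-1, and along the path the bonds change in one stage. Take the carbon-carbon contact, where the optimised structure has C8-C9 at 2.09 Å at the transition state. The forecast of 2.20 Å for C8-C9 proved 0.11 Å too long, which counts as a hit. At the nitrogen end of the new ring, the same structure has N5-C2 at 2.29 Å. The forecast of 2.40 Å for N5-C2 proved 0.11 Å too long, which counts as a hit. The finished ring has C8-C9 at 1.54 Å at the product end of the path and N5-C2 at 1.47 Å.

How far have the bonds come at the saddle point? By bond order is meant the Wiberg bond order in the IAO basis, by charge the IAO charge, at B3LYP-D3(BJ)/def2-SVP. The two new bonds show a bond order of 0.44 for C8-C9 at the transition state and a bond order of 0.29 for N5-C2. The two bonds drawn double on the left stand at a bond order of 1.33 for C8-N4 and a bond order of 1.48 for C9-C2. C8-C9 stands at 45% of its change in bond order, and N5-C2 stands at 30% of its change in bond order. The two forming bonds have made 38% of their change in bond order on average. The motion across the saddle point divides up as well: C8-C9 makes up 69% of the stretching of the two forming bonds in the imaginary mode, and N5-C2 makes up 31% of the stretching of the two forming bonds in the imaginary mode. The structure has a synchronicity of 0.80 at the transition state. The blind forecast that the transition state would be central does not hold: this is an early transition state.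

That leaves the energies. The level is ωB97M-V/def2-TZVP//B3LYP-D3(BJ)/def2-SVP in the gas phase, the energies are given in electronic energy with zero-point energy and a barrier is counted from the separated molecules, unless something else is named. For the whole step the calculation has a reaction energy of -42.9 kcal/mol between the separate, relaxed molecules of the two sides, in electronic energy with zero-point energy at ωB97M-V/def2-TZVP//B3LYP-D3(BJ)/def2-SVP in the gas phase.

How high is the climb to the saddle point? One set of structures, the saddle point and the minima on both sides as optimised at B3LYP-D3(BJ)/def2-SVP, gives a barrier in electronic energy with zero-point energy above the separated molecules in the gas phase of 7.5 kcal/mol at B3LYP-D3(BJ)/def2-SVP, 11.2 kcal/mol at M06-2X/6-311+G(d,p), 12.3 kcal/mol at ωB97X-D/6-311+G(d,p), 14.2 kcal/mol at ωB97X-D/def2-TZVP and 12.5 kcal/mol at ωB97M-V/def2-TZVP. The blind forecast of 13.0 kcal/mol for the barrier in electronic energy with zero-point energy above the separated molecules at ωB97M-V/def2-TZVP//B3LYP-D3(BJ)/def2-SVP in the gas phase proved 0.5 kcal/mol too high, which counts as a hit.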